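B: At the saddle point of this step, which of the reacting bonds is actually moving?

A: Start from the drawing: `C[N+:5](C)([CH2:3][CH3:8])[CH-:7]C1CC1>>[CH2:8]=[CH2:3].C[N:5](C)[CH2:7]C1CC1`.

A: As drawn, from left to right, this step is an alpha',beta elimination of a free ammonium ylide over five centres, the ylide carbon taking the beta hydrogen, giving an alkene and a tertiary amine.

B: Read the left side for me. What sits on the reacting atoms?

A: N5 bears a formal positive charge and four carbons: two methyl groups, the ethyl group through C3, and C7. C7 bears a formal negative charge, one hydrogen and a three-membered ring. C8 is the outer carbon of the ethyl group, and it holds H8.

B: And what has to change to reach the right side?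

A: H8-C7 forms, while H8-C8 and C3-N5 break. C8-C3 rises to a double bond. Two carbons on the ethyl group and one on the ylide are involved, with nitrogen leaving as a neutral amine.

B: All in one elementary step, yes. How do the distances look at the saddle point?

A: The optimised structure has a single imaginary frequency of 187i cm-1, with 2.32 Å for H8-C7 and 1.12 Å for H8-C8 and 1.94 Å for C3-N5 at the transition state.

B: Where did the two breaking bonds start?

A: The structure on the left has H8-C8 measuring 1.10 Å at the reactant end of the path and C3-N5 measuring 1.53 Å.

B: How far has each bond come, then?

A: By bond order is meant the Wiberg bond order in the IAO basis, by charge the IAO charge, at B3LYP-D3(BJ)/def2-SVP. C3-N5 stands at 43% of its change in bond order at the transition state, while H8-C7 stands at 6% of its change in bond order. At the transition state, H8-C8 is less advanced than C3-N5.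

B: Where does that put the saddle point on the path?

A: On average the three forming and breaking bonds stand at 18% of their change in bond order at the transition state, and the transition state is early.

B: Has the negative charge on the ylide carbon begun to shift?

A: The calculation places -0.51 e on C7 at the reactant end of the path and -0.34 e on C7 at the transition state. For the ethyl carbon bound to nitrogen, it shows -0.15 e on C3 at the reactant end of the path and -0.29 e on C3 at the transition state.

B: Back to my opening question. What does the imaginary mode move?

A: C3-N5 makes up 59% of the stretching of the three forming and breaking bonds in the imaginary mode, and H8-C7 makes up 40% of the stretching of the three forming and breaking bonds in the imaginary mode. H8-C8 makes up 0% of the stretching of the three forming and breaking bonds in the imaginary mode.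

B: How high is the pass, and where does the step end?

A: What follows is electronic energy at B3LYP-D3(BJ)/def2-TZVP on geometries from B3LYP-D3(BJ)/def2-SVP in the gas phase wherever nothing else is named, with each barrier counted from the reactant at its lowest located minimum. The calculation gives a barrier of 6.7 kcal/mol at B3LYP-D3(BJ)/def2-TZVP//B3LYP-D3(BJ)/def2-SVP in the gas phase, in electronic energy, above the reactant at its lowest located minimum. The step closes with a reaction energy of -38.4 kcal/mol at B3LYP-D3(BJ)/def2-TZVP//B3LYP-D3(BJ)/def2-SVP in the gas phase, in electronic energy, between the separate, relaxed molecules of the two sides.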